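What does it cost to stitch two small open-chain molecules into one ring? Look at the step on the board: `CN(C)C(=O)[CH:4]=[N+:7]=[N-:5].COC[C:8]#[N:2]>>COC[C:8]1=[N:2][N:5]=[N:7][C@@H:4]1C(=O)N(C)C`. The step drawn here, read from left to right, is a 1,3-dipolar cycloaddition of a diazo compound to a nitrile. Partner A is `CN(C)C(=O)[CH:4]=[N+:7]=[N-:5]`, which bears C4, N5 and N7, and partner B is `COC[C:8]#[N:2]`, which bears N2 and C8.

Start with the drawing. Which atom of partner A meets which atom of partner B? You can read that off the labels: C4 bonds to C8 and N5 bonds to N2, giving two new bonds. The product is a five-membered ring. Does anything come apart? Nothing does, but look at what the old bonds give up: C4-N7 drops to a single bond, and the triple bond C8-N2 ends as a double bond. What sits on the reacting atoms? C4 carries the dimethylamide group and one hydrogen, and C8 carries the methoxymethyl group.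

One definition before we go on: by bond order is meant the Wiberg bond order in the IAO basis, by charge the IAO charge, at B3LYP-D3(BJ)/def2-SVP. Now three questions stay open for you. How far do the new bonds get at the transition state? What must each partner pay to reach it? Where does the step end?

So, the transition state itself. How long are the new bonds there? The optimised structure has lengths of 1.95 Å for C4-C8 and 2.30 Å for N5-N2 at the transition state. How far has each come? C4-C8 stands at 47% of its change in bond order, and N5-N2 stands at 28% of its change in bond order. Which one has come further? At the transition state, N5-N2 is less advanced than C4-C8. Where on the path are we, then? This is an early transition state, and the path has a single stage.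

Now for the price. The level is ωB97X-D/def2-SVP//B3LYP-D3(BJ)/def2-SVP in the gas phase and the energies are given in electronic energy with zero-point energy, unless something else is named; a barrier is counted from the separated molecules. The calculation gives a barrier of 22.9 kcal/mol in electronic energy with zero-point energy above the separated molecules at ωB97X-D/def2-SVP//B3LYP-D3(BJ)/def2-SVP in the gas phase.

How is such a height built, once you bend each partner into shape and let the two interact? In the calculation, the 27.1 kcal/mol of electronic energy to distort partner A, the 11.5 kcal/mol of electronic energy to distort partner B and the electronic interaction energy of -20.1 kcal/mol between them add up to the barrier of 18.5 kcal/mol in electronic energy above the separated molecules at B3LYP-D3(BJ)/def2-SVP in the gas phase. Which way does charge move between them? Partner A has given up 0.17 e of charge at the transition state, and partner B has taken up 0.17 e of charge at the transition state.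

And where does the step end? You finish with a reaction energy in electronic energy with zero-point energy between the separate, relaxed molecules of the two sides at ωB97X-D/def2-SVP//B3LYP-D3(BJ)/def2-SVP in the gas phase that comes to -11.6 kcal/mol.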